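`Clc1ccc([C:5]([CH:9]=[C:3]=[O:4])=[O:1])cc1.[CH:8]#[CH:10]>>Clc1ccc(-[c:5]2[cH:9][c:3](=[O:4])[cH:10][cH:8][o:1]2)cc1`

`CC(=O)OC[C:5](=[O:1])[CH:9]=[C:3]=[O:4].[CH:8]#[CH:10]>>CC(=O)OC[c:5]1[o:1][cH:8][cH:10][c:3](=[O:4])[cH:9]1`

Each of the two reactions drawn here, read from left to right, is a [4+2] cycloaddition of an alpha-oxoketene with an alkyne to a 4H-pyran-4-one.

Both reactions use the same working parts: acetylene, with its carbons C8 and C10, and a ketene chain. In that chain the ketene carbon C3, double-bonded to O4, is joined through C9 to the ketone carbon C5, which carries the ketone oxygen O1. In the 4-chlorophenyl member and the acetoxymethyl member alike, two bonds form: O1-C8 and C3-C10. No bond breaks outright. C5-C9 rises to a double bond, O1-C5 drops to a single bond, C9-C3 drops to a single bond, and the C8-C10 triple bond becomes a double bond. O4 stays on C3 as a ketone oxygen. The one change between the reactions is the group on C5. The 4-chlorophenyl member has a benzene ring there, with chlorine opposite the point of attachment; the acetoxymethyl member has a methylene carrying an acetate ester. C5 takes on no new partner, but its bonds to O1 and C9 change order, and it stands next to O1, one end of a forming bond. Each product is a six-membered ring of five carbons and one oxygen, with a ketone on the ring and the varied group still attached.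

One set of geometries, from B3LYP-D3(BJ)/def2-SVP, serves both kinds of energy, and the harmonic frequencies come from there too; for either member a barrier is the height above the separated molecules; gaps of 1.0 kcal/mol or less are left uncalled; the barriers are told at B3LYP-D3(BJ)/def2-SVP, in the gas phase, all of them; for the free energies every molecule counts as an ideal gas at 1 atm and 298.15 K; two freely moving molecules have become one body at the saddle point, which trades translation and rotation for vibration, and the free energy counts this trade where the electronic energy does not.

For the 4-chlorophenyl member the barrier in electronic energy is 14.6 kcal/mol, for the acetoxymethyl member it is 15.9 kcal/mol, a gap of 1.3 kcal/mol with the 4-chlorophenyl member as the lower.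

The 4-chlorophenyl member's barrier stands at 26.1 kcal/mol and the acetoxymethyl member's at 26.8 kcal/mol in free energy, a gap of 0.7 kcal/mol: too close to call.

The barriers move by +11.5 kcal/mol for the 4-chlorophenyl member and by +10.9 kcal/mol for the acetoxymethyl member between electronic energy and free energy; with its sign, as the acetoxymethyl member's barrier less the 4-chlorophenyl member's, the gap reads +1.3 kcal/mol and then +0.7 kcal/mol: a move of 0.6 kcal/mol.

Among 299 counted pairs that 216 reactions of the class form, the sizes of the moves have these medians: 12.7 kcal/mol for a barrier, 0.5 kcal/mol for a gap; for eight of ten gaps the move is 0.8 kcal/mol or less; the order that is called in electronic energy, in 196 pairs, stands in free energy in 170, is turned round in none and is too close to call in 26; this pair is one of those counted.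

Turning to a further pair of the class, the estimate of the gap in free energy is the gap in electronic energy, to within 0.8 kcal/mol in eight cases of ten; a barrier by itself moves by 12.7 kcal/mol in the median, at least twice as far as a gap (0.5 kcal/mol); these numbers are on the change of the kind of energy alone, not on how true the harmonic treatment is.

For this pair the gap's move is 0.6 kcal/mol: within the 0.8 kcal/mol of eight in ten; the order of the two is called in electronic energy and too close to call in free energy.

How often such an estimate holds was counted on some computed cases of the class; for further cases it may hold less often.

On the same geometries the more reliable ωB97M-V/def2-TZVP gives electronic barriers of 22.6 kcal/mol for the 4-chlorophenyl member and 22.5 kcal/mol for the acetoxymethyl member. By those values the two barriers are too close to rank.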